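I start with the drawn structures. One partner is `C[C:1]#[N:2]`: a methyl group on C1, and C1 triply bonded to N2. The other is `C#C[C:9](C)([C:5]#C)[NH2:3]`. Its carbon C9 carries a methyl group, two ethynyl groups and the amino nitrogen N3. One ethynyl group is attached through C5. N3 holds H3.

Now the products, `[H]/[N:3]=[C:9](\C)C#C` and `C#[C:5]/[C:1](C)=[N:2]\[H]`. I go through the bonds one by one. C9-C5 breaks. C5-C1 forms. So one ethynyl group passes from C9 to the nitrile carbon. N3-H3 breaks. N2-H3 forms. So the hydrogen passes from the amine nitrogen to the nitrile nitrogen. C9-N3 rises to a double bond. C1-N2 drops to a double bond. Two imines come out, each with a methyl group and an ethynyl group on its carbon.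

I trace the reacting atoms: C1, N2, H3, N3, C9, C5, and back to C1. At the saddle point they form a ring of six atoms.

Next I need energies, and I fix the convention once: barriers are counted from the separated molecules; unless something else is named they are given in electronic energy, in the gas phase, at B3LYP-D3(BJ)/def2-SVP. The saddle point and the minima on both sides were optimised at that level; every other level is a single point on those geometries.

How high is the barrier at the geometry's own level? What does each of the other levels give?

Computed, on the geometries optimised at B3LYP-D3(BJ)/def2-SVP, the saddle point's and those of the minima on both sides, the barrier in electronic energy above the separated molecules in the gas phase comes to 41.0 kcal/mol at B3LYP-D3(BJ)/def2-SVP, 47.7 kcal/mol at B3LYP/def2-SVP and 58.3 kcal/mol at ωB97M-V/def2-TZVP.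

Now the reaction energies, in the same order of levels. The geometry's own level returns a 3.2 kcal/mol reaction energy in electronic energy between the separate, relaxed molecules of the two sides at B3LYP-D3(BJ)/def2-SVP in the gas phase. Next I note a 2.2 kcal/mol reaction energy in electronic energy between the separate, relaxed molecules of the two sides at B3LYP/def2-SVP//B3LYP-D3(BJ)/def2-SVP in the gas phase. The third level yields an 8.4 kcal/mol reaction energy in electronic energy between the separate, relaxed molecules of the two sides at ωB97M-V/def2-TZVP//B3LYP-D3(BJ)/def2-SVP in the gas phase.

How far does each barrier stand from that of the geometry's own level? For this saddle point, going from B3LYP-D3(BJ)/def2-SVP to B3LYP/def2-SVP//B3LYP-D3(BJ)/def2-SVP, in electronic energy in the gas phase, raises the barrier, counted from the separated molecules, by 6.7 kcal/mol. Then the remaining level: going from B3LYP-D3(BJ)/def2-SVP to ωB97M-V/def2-TZVP//B3LYP-D3(BJ)/def2-SVP, in electronic energy in the gas phase, raises the barrier, counted from the separated molecules, by 17.3 kcal/mol.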